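What stands on each side of the step `C[C:5]1=[C:6](C(F)F)[N:4](C)[C:7](=[O:9])[C:8]1=O>>C[C:5](/[C:6](C(F)F)=[N:4]/C)=[C:8]=O.[C-:7]#[O+:9]`, and which bonds differ between the two sides?

On the left, a methyl group sits on N4, a difluoromethyl group on C6 and a methyl group on C5, and C7 and C8 are both carbonyl carbons, C7 with O9 as its oxygen. The step drawn here, read from left to right, is a loss of carbon monoxide from a pyrrole-2,3-dione to an imidoylketene.

The reactant, `C[C:5]1=[C:6](C(F)F)[N:4](C)[C:7](=[O:9])[C:8]1=O`, is one ring of five atoms: a nitrogen and four carbons. The right side holds two molecules, the open-chain `C/[N:4]=[C:6](/[C:5](C)=[C:8]=O)C(F)F` and carbon monoxide, `[C-:7]#[O+:9]`. Two ring bonds break, N4-C7 and C7-C8. These are the two bonds that hold C7 in the ring, so C7 departs with O9 and the ring is open. C7-O9 is a double bond on the left and a triple bond on the right, drawn with a formal negative charge on C7 and a formal positive charge on O9. No pair of atoms apart in the reactant is bonded in the products. The remaining changes lie along the chain: N4-C6 rises to a double bond, C5-C6 drops to a single bond and C8-C5 rises to a double bond. C8 ends with two double bonds, one to C5 and one to its oxygen, and that unit is the ketene of the imidoylketene.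

In this class one molecule becomes two; both reaction energies are differences between the separate, relaxed molecules of the two sides, product side less reactant side; the geometries, the harmonic frequencies and the energies all come from one level, B3LYP-D3(BJ)/def2-SVP in the gas phase; 298.15 K, every species an ideal gas at 1 atm. For this step the calculation gives a reaction energy of 41.4 kcal/mol in electronic energy and of 25.8 kcal/mol in free energy: its correction is -15.6 kcal/mol. By itself the entropy term is -12.4 kcal/mol: each of the two products has translation and rotation of its own, where the one reactant had a single share; zero-point energy and thermal enthalpy make up the other -3.2 kcal/mol of the correction. For the 8,144 computed steps of whatever class in which one molecule becomes two, the largest with 24 non-hydrogen atoms, the median of the corrections is -15.1 kcal/mol and four in five fall between -17.1 kcal/mol and -13.3 kcal/mol; where no class is known, take 15.1 kcal/mol off the electronic reaction energy and keep a margin of 2.0 kcal/mol. That margin comes from the steps counted, most of which lose a small molecule, and does not hold for every class: many steps that split a molecule take off about 18 kcal/mol. Narrowed to this class (226 counted steps) the median correction is -16.5 kcal/mol and four in five fall between -17.0 kcal/mol and -15.8 kcal/mol; the step told here stands over that range. The finer rule puts the reaction energy in free energy of a further step of the class at its electronic reaction energy less 16.5 kcal/mol, margin 0.7 kcal/mol, that range's farthest reach from its median; neither margin says how accurate a reaction energy is at this level: each measures the spread of the correction. The coarser rule, worked on this step, gives 26.3 kcal/mol where the calculation has 25.8 kcal/mol: 0.5 kcal/mol apart, inside the coarser rule's margin of 2.0 kcal/mol. With the class known, 41.4 kcal/mol less 16.5 kcal/mol comes to 24.9 kcal/mol, which leaves 0.9 kcal/mol to the computed 25.8 kcal/mol, outside the class's margin of 0.7 kcal/mol; on this step the rule by the count of molecules is the closer of the two. On the same geometries the more reliable ωB97M-V/def2-TZVP gives this step an electronic reaction energy of +31.6 kcal/mol.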